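Start with what is drawn: `C1CC1[C:6]([CH:1]=[CH2:5])=[CH2:4].CC(=O)OC[CH:3]=[O:7]>>CC(=O)OC[C@H:3]1[CH2:5][CH:1]=[C:6](C2CC2)[CH2:4][O:7]1`. C6 bears a cyclopropyl group and stands between C4 and C1, while C4 and C5 are the methylene ends of the diene. C3 is an aldehyde carbon that carries an acetoxymethyl group and is doubly bonded to O7. C5-C3 and C4-O7 must form, and they close a ring of six atoms.

The step drawn here, read from left to right, is a hetero-Diels-Alder reaction of a diene with a heterodienophile.

What could be guessed from this alone? The forecaster reasoned that a strong carbon-oxygen double bond should make the aldehyde a poor partner for an unactivated diene. It judged that the cyclopropyl group would help the carbon-carbon bond formation only slightly. It expected a barrier above that of an all-carbon cycloaddition with an activated alkene. The forecaster also expected the step to run downhill in electronic energy, with less released than in an all-carbon case.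

What does a barrier count? Here unless something else is named, barriers are counted from the separated molecules and given in electronic energy, in the gas phase, at ωB97M-V/def2-TZVP//B3LYP-D3(BJ)/def2-SVP. How high, then, is the saddle point? The calculation gives a barrier of 23.2 kcal/mol above the separated molecules, in electronic energy at ωB97M-V/def2-TZVP//B3LYP-D3(BJ)/def2-SVP in the gas phase. The blind forecast of 27.0 kcal/mol for the barrier in electronic energy above the separated molecules at ωB97M-V/def2-TZVP//B3LYP-D3(BJ)/def2-SVP in the gas phase came out 3.8 kcal/mol too high.

Is bare electronic energy enough? With zero-point energy included, the step has a barrier of 25.3 kcal/mol above the separated molecules, in electronic energy with zero-point energy at ωB97M-V/def2-TZVP//B3LYP-D3(BJ)/def2-SVP in the gas phase. The enthalpy of activation is the enthalpy difference between the transition state and the reactants, which brings in zero-point and thermal energy and the pressure-volume term. Counted that way, the step shows a barrier of 24.5 kcal/mol above the separated molecules, in enthalpy at ωB97M-V/def2-TZVP//B3LYP-D3(BJ)/def2-SVP in the gas phase.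

Free energy is the next kind to test, and it brings a barrier of 38.5 kcal/mol above the separated molecules, in free energy (harmonic, 1 atm) at ωB97M-V/def2-TZVP//B3LYP-D3(BJ)/def2-SVP in the gas phase. Does the treatment of the low modes matter? Treated after Grimme, they give a barrier of 39.6 kcal/mol above the separated molecules, in free energy (low modes after Grimme, 1 atm) at ωB97M-V/def2-TZVP//B3LYP-D3(BJ)/def2-SVP in the gas phase. And the standard state? The harmonic count now stands at a barrier of 36.7 kcal/mol above the separated molecules, in free energy (harmonic, 1 M) at ωB97M-V/def2-TZVP//B3LYP-D3(BJ)/def2-SVP in the gas phase. With the low modes after Grimme, the step has a barrier of 37.7 kcal/mol above the separated molecules, in free energy (low modes after Grimme, 1 M) at ωB97M-V/def2-TZVP//B3LYP-D3(BJ)/def2-SVP in the gas phase.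

Are the separated molecules the proper zero? The reactant end of the path is a complex of the two partners, and a count can start there. From that minimum the calculation arrives at a barrier of 25.7 kcal/mol above the complex of the two partners, in electronic energy at ωB97M-V/def2-TZVP//B3LYP-D3(BJ)/def2-SVP in the gas phase. In free energy, the same saddle point stands at a barrier of 29.4 kcal/mol above the complex of the two partners, in free energy (low modes after Grimme, 1 M) at ωB97M-V/def2-TZVP//B3LYP-D3(BJ)/def2-SVP in the gas phase. How far apart do the two zeros lie? Counted from the complex of the two partners the barrier in electronic energy at B3LYP-D3(BJ)/def2-SVP in the gas phase is 4.8 kcal/mol higher than counted from the separated molecules. The depth of the complex is no sharp number here: in a double-zeta basis close partners borrow each other's basis functions, and that lowers both the complex and the transition state by a few kcal/mol against the separated molecules.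

Where does the step lead? It shows a reaction energy that comes to -23.8 kcal/mol between the minima at the two ends of the path, in electronic energy at B3LYP-D3(BJ)/def2-SVP in the gas phase. It has a reaction energy that comes to -25.0 kcal/mol between the minima at the two ends of the path, in electronic energy at ωB97M-V/def2-TZVP//B3LYP-D3(BJ)/def2-SVP in the gas phase. The calculation ends on a reaction energy that comes to -28.9 kcal/mol between the separate, relaxed molecules of the two sides, in electronic energy at ωB97M-V/def2-TZVP//B3LYP-D3(BJ)/def2-SVP in the gas phase. The blind forecast of -21.0 kcal/mol for the reaction energy in electronic energy between the separate, relaxed molecules of the two sides at ωB97M-V/def2-TZVP//B3LYP-D3(BJ)/def2-SVP in the gas phase came out 7.9 kcal/mol too high.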